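The bonds to be made and broken can be read from the labels of `O=[CH:1][CH2:7]CO>>[H][H].O=[C:1]=[CH:7]CO`: H7-H1 forms, C7-H7 and C1-H1 break. Steps of two public data sets, computed anew, with the same pattern of forming, breaking and order-changing bonds between the same elements make up its class. The reactant is one neutral open-chain molecule, a three-carbon chain with an aldehyde group at one end and a hydroxyl group at the other. C1 is the aldehyde carbon: it carries the doubly bonded oxygen, the hydrogen H1 and the chain atom C7. C7 is the neighbouring methylene carbon: it carries C1, the hydrogen H7, a second hydrogen that has no label, and a hydroxymethyl group. The two hydrogens that leave therefore sit on adjacent carbons, H1 on C1 and H7 on C7, and no partner molecule takes part. The carbonyl oxygen stays on C1, and the hydroxymethyl group stays on C7 with its carbon-oxygen bond and its hydroxyl hydrogen as drawn; none of these stands among the bonds that change. The reactant side holds one molecule, the product side two, and all three species are drawn without formal charges. H7 and H1 leave as dihydrogen. The other product is a ketene, in which C7-C1 rises to a double bond: C1 now bears no hydrogen and has a double bond to oxygen and a double bond to C7, and C7 bears one hydrogen and the hydroxymethyl group. At the saddle point the reacting atoms C1, C7, H7 and H1 form a ring of four atoms. Gas phase, electronic energies, barriers from the minimum at the reactant end of the path; the geometries come from B3LYP-D3(BJ)/def2-SVP. From B3LYP/def2-SVP to B3LYP-D3(BJ)/def2-SVP this step's barrier goes from 81.3 kcal/mol to 81.2 kcal/mol: by -0.1 kcal/mol. Eight of ten of the 89 steps of its class computed alike show a move between -1.2 kcal/mol and -0.2 kcal/mol, with a median of -0.6 kcal/mol: this step lies over the upper end of that span. In eight of ten or more of these steps the class's median, added to the barrier at B3LYP/def2-SVP, gave the barrier at B3LYP-D3(BJ)/def2-SVP to within 0.6 kcal/mol: on a next step of the class computed alike allow for that much. For this step the sum is 80.7 kcal/mol and the barrier at B3LYP-D3(BJ)/def2-SVP 81.2 kcal/mol: 0.5 kcal/mol apart, within the allowance; the allowance is the longer of the span's two sides, so a step beyond the span's nearer end can still lie within the allowance; without the median added the miss is 0.1 kcal/mol; this step is one of the 89 steps counted.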